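`Clc1ccc([N:2]=[N+:3]=[N-:9])cc1.C[C:6](C)=[CH:8]OC(F)(F)F`

I start with what sits on the reacting atoms. N2 carries a para-chlorophenyl ring. N3 stands in the middle of the azide, and N9 is its terminal nitrogen. C8 carries one hydrogen and the oxygen of a trifluoromethoxy group. C6 carries two methyl groups.

I write the step down: `Clc1ccc([N:2]=[N+:3]=[N-:9])cc1.C[C:6](C)=[CH:8]OC(F)(F)F>>C[C:6]1(C)[N:9]=[N:3][N:2](c2ccc(Cl)cc2)[C@@H:8]1OC(F)(F)F`

As drawn, from left to right, this step is a 1,3-dipolar cycloaddition of an azide to an alkene.

Two bonds form, N2-C8 and N9-C6. C8-C6 drops to a single bond, and N2-N3 drops to a single bond. The new ring holds five atoms: C6, N9, N3, N2 and C8.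

How high is the climb? I begin from the forecaster's reasoning. The forecaster reasoned that the azide had to bend. It thought the alkene had to give up conjugation with its oxygen. It reasoned that the trifluoromethyl group would pull back the oxygen's donation. It judged that the frontier-orbital gap would not be especially small. The forecaster concluded that all of this would cost energy.

And the end of the step? The forecaster argued that the step should release energy, since two new single bonds would replace one carbon-carbon pi bond and one nitrogen-nitrogen pi bond. It expected less energy than from an alkyne, because the new ring's two carbons would be saturated. It thought the two methyl groups on C6 would eat into that gain.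

Now I need a number. The setting, unless another is named: electronic energy, ωB97M-V/def2-TZVP//B3LYP-D3(BJ)/def2-SVP, the gas phase, with a barrier measured from the separated molecules.

For this saddle point the calculation gives a barrier of 21.5 kcal/mol in electronic energy above the separated molecules at ωB97M-V/def2-TZVP//B3LYP-D3(BJ)/def2-SVP in the gas phase.

The blind forecast of 23.0 kcal/mol for the barrier in electronic energy above the separated molecules at ωB97M-V/def2-TZVP//B3LYP-D3(BJ)/def2-SVP in the gas phase turned out 1.5 kcal/mol too high, which counts as a hit.

Next I keep the structures and swap the level. With the saddle point and the minima on both sides kept as optimised at B3LYP-D3(BJ)/def2-SVP, the barrier in electronic energy above the separated molecules in the gas phase comes to 15.1 kcal/mol at B3LYP-D3(BJ)/def2-SVP, 23.0 kcal/mol at B3LYP/6-31G(d), 19.9 kcal/mol at B3LYP-D3(BJ)/def2-TZVP and 21.5 kcal/mol at ωB97M-V/def2-TZVP.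

I take the shifts one at a time. With B3LYP-D3(BJ)/def2-SVP as the reference, B3LYP/6-31G(d)//B3LYP-D3(BJ)/def2-SVP gives a barrier, counted from the separated molecules, that is 7.9 kcal/mol higher, in electronic energy in the gas phase. The next shift comes from the triple-zeta basis: With B3LYP-D3(BJ)/def2-SVP as the reference, B3LYP-D3(BJ)/def2-TZVP//B3LYP-D3(BJ)/def2-SVP gives a barrier, counted from the separated molecules, that is 4.8 kcal/mol higher, in electronic energy in the gas phase.

Last, I swap the medium. At B3LYP-D3(BJ)/def2-SVP, in electronic energy, a conductor-like polarizable continuum model of acetonitrile in place of the gas phase raises the barrier, counted from the separated molecules, by 1.2 kcal/mol. I keep that solvent and take its second model. At B3LYP-D3(BJ)/def2-SVP, in electronic energy, the SMD (solvation model based on density) continuum model of acetonitrile in place of the gas phase moves the barrier, counted from the separated molecules, by 0.2 kcal/mol: the two values count as about the same. Then I turn to the other solvent. At B3LYP-D3(BJ)/def2-SVP, in electronic energy, a conductor-like polarizable continuum model of toluene in place of the gas phase moves the barrier, counted from the separated molecules, by 0.7 kcal/mol: the two values count as about the same. Its second model comes after that. At B3LYP-D3(BJ)/def2-SVP, in electronic energy, the SMD (solvation model based on density) continuum model of toluene in place of the gas phase moves the barrier, counted from the separated molecules, by 0.4 kcal/mol: the two values count as about the same.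

Now I follow the step to its end. The path gives a reaction energy of -22.0 kcal/mol in electronic energy between the minima at the two ends of the path at B3LYP-D3(BJ)/def2-SVP in the gas phase. The same path also gives a reaction energy of -27.9 kcal/mol in electronic energy between the minima at the two ends of the path at ωB97M-V/def2-TZVP//B3LYP-D3(BJ)/def2-SVP in the gas phase. The separate molecules give a reaction energy of -34.0 kcal/mol in electronic energy between the separate, relaxed molecules of the two sides at ωB97M-V/def2-TZVP//B3LYP-D3(BJ)/def2-SVP in the gas phase.

The blind forecast of -22.0 kcal/mol for the reaction energy in electronic energy between the separate, relaxed molecules of the two sides at ωB97M-V/def2-TZVP//B3LYP-D3(BJ)/def2-SVP in the gas phase turned out 12.0 kcal/mol too high.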